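In `[CH3:3][OH:1].C/[N:8]=[CH:5]/C1OCCO1>>[CH2:3]=[O:1].C[NH:8][CH2:5]C1OCCO1`, the bonds to be made are H3-C5 and H1-N8, and the bonds to be broken are H3-C3 and O1-H1. The step drawn here, read from left to right, is an uncatalysed transfer of two hydrogens from an alcohol to an imine. H3 leaves carbon C3 and ends on carbon C5, while H1 leaves oxygen O1 and ends on nitrogen N8. C3 and O1 are the neighbouring atoms that give up hydrogen, and C5 and N8 are the neighbouring atoms that take it up. The alcohol is methanol, `[CH3:3][OH:1]`: C3 carries three hydrogens, H3 among them, and a single bond to O1, and O1 carries H1. The imine is `C/[N:8]=[CH:5]/C1OCCO1`. N8 carries a methyl group and is double-bonded to C5. C5 carries one hydrogen and a dioxolane ring, a five-membered ring of three carbons and two oxygens, joined through the ring carbon that stands between the two oxygens. As drawn, the methyl group and the ring stand on opposite sides of the C5-N8 double bond. No atom of the drawn species carries a formal charge. On the alcohol's side, C3-O1 rises to a double bond, and C3 keeps its two other hydrogens: this product is formaldehyde, `[CH2:3]=[O:1]`. On the imine's side, C5-N8 drops to a single bond; N8 now bears the former H1 and the methyl group, and C5 bears the former H3, its original hydrogen and the ring, which is unchanged in the amine `CNCC1OCCO1`. On geometries from B3LYP-D3(BJ)/def2-SVP throughout: electronic energies in the gas phase, with barriers from the separated molecules. At B3LYP-D3(BJ)/def2-SVP this step's barrier is 17.7 kcal/mol, at B3LYP-D3(BJ)/def2-TZVP 25.1 kcal/mol: a move by +7.4 kcal/mol. Its class, 50 steps computed alike, has a median of +5.7 kcal/mol for that change, with eight of ten from +5.0 kcal/mol to +6.8 kcal/mol: this step lies over the upper end of that span. The barrier at B3LYP-D3(BJ)/def2-SVP with the class's median added came within 1.1 kcal/mol of the barrier at B3LYP-D3(BJ)/def2-TZVP in eight of ten or more of these steps: allow for as much on a next step of the class. For this step the sum is 23.4 kcal/mol and the barrier at B3LYP-D3(BJ)/def2-TZVP 25.1 kcal/mol: 1.7 kcal/mol apart, outside the allowance; with nothing added the two barriers lie 7.4 kcal/mol apart; this step is itself among the 50 steps counted.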